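`CC(C)C[C:8](=[O:6])[CH:1]=[C:10]=[O:3].FC(F)(F)[CH:2]=[O:9]>>CC(C)C[C:8]1=[CH:1][C:10](=[O:3])[O:9][C@H:2](C(F)(F)F)[O:6]1`

`CC(C)C[C:8](=[O:6])[CH:1]=[C:10]=[O:3].C[CH:2]=[O:9]>>CC(C)C[C:8]1=[CH:1][C:10](=[O:3])[O:9][C@@H:2](C)[O:6]1`

One class holds both reactions shown: taken from left to right as drawn, either one is a [4+2] cycloaddition of an alpha-oxoketene with a carbonyl compound to a 1,3-dioxin-4-one.

Both members start from the same alpha-oxoketene. Its ketone carbon C8 carries O6 and an isobutyl chain, and it joins through C1 to the ketene end, C10 with O3. Each member pairs that molecule with an aldehyde, whose carbonyl is C2 and O9. The left-hand side of each reaction holds these two molecules, and the right-hand side holds one.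

That one molecule carries a six-membered ring. Reading round the ring gives O6, C8, C1, C10, O9 and C2, with O3 outside it as the carbonyl oxygen on C10.

The right-hand side has two bonds that the left-hand side lacks, the same two in both reactions: O6-C2 forms and C10-O9 forms. No pair of bonded atoms comes apart. Four bonds change their drawn order: O6-C8 drops to a single bond, C2-O9 drops to a single bond, C1-C10 drops to a single bond, and C8-C1 rises to a double bond.

The one change from member to member is the group on C2: the trifluoromethyl member has a trifluoromethyl group there, and the methyl member has a methyl group. On the left-hand side that group sits on the aldehyde carbon C2, an atom whose bonds change. On the right-hand side it sits on that same atom, now the ring carbon between O6 and O9.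

The four numbers rest on the structures optimised at B3LYP-D3(BJ)/def2-SVP, on which the harmonic frequencies are computed at the same level; for both members the reaction energy is taken between the separate, relaxed molecules of the two sides, right-hand side less left-hand side; neither the level nor the medium changes: each number is a reaction energy at B3LYP-D3(BJ)/def2-SVP in the gas phase; lower means more negative or less positive, and a lower member is named only where the two differ by more than 1.0 kcal/mol; in the free energies the temperature is 298.15 K and each molecule is an ideal gas at 1 atm; two molecules end as one in both reactions: translation and rotation are given up for vibration, a loss of entropy that the free energy counts and the electronic energy does not.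

For the reaction energy in electronic energy the calculation returns -36.6 kcal/mol for the trifluoromethyl member and -34.0 kcal/mol for the methyl member; the trifluoromethyl member's reaction energy is the lower of the two, by 2.6 kcal/mol.

The reaction energies in free energy are -16.3 kcal/mol (the trifluoromethyl member) and -14.1 kcal/mol (the methyl member): the trifluoromethyl member is lower in reaction energy by 2.2 kcal/mol.

Run the methyl member's reaction forwards and the trifluoromethyl member's backwards, on paper: the energy of that exchange is the methyl member's reaction energy less the trifluoromethyl member's.

The step from electronic energy to free energy changes the reaction energy of the trifluoromethyl member by +20.3 kcal/mol and that of the methyl member by +19.9 kcal/mol; the difference between the two changes by 0.4 kcal/mol, from +2.6 kcal/mol to +2.2 kcal/mol.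

For 824 pairs from 468 reactions of the class, this change of the kind of energy shifts a reaction energy by 19.7 kcal/mol and the difference within a pair by 0.4 kcal/mol, median sizes; in eight pairs out of ten the difference changes by at most 0.8 kcal/mol; ranking is possible in electronic energy for 551 pairs: in free energy the ranking comes out the same in 498, opposite in 3, too close to call in 50; this pair was itself counted.

In the case of one more pair from this class, no correction is applied: the difference in electronic energy is taken over in free energy, and eight times out of ten that misses by 0.8 kcal/mol or less; in 498 of the 551 ranked pairs the lower member stays the same; one reaction energy alone shifts by 19.7 kcal/mol in the median, at least double the 0.4 kcal/mol of a difference; what is measured is the change of the kind of energy, not the error of the harmonic treatment.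

This pair's own difference changes by 0.4 kcal/mol between the two settings, within the rule's 0.8 kcal/mol; the ranking is the same both times: the trifluoromethyl member lies lower in electronic energy and in free energy.

How often such an estimate holds was counted on some computed cases of the class; for further cases it may hold less often.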